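The bonds that have to be made and broken are read from the drawn reaction, `C1COC([S@@+:7]([CH2-:5])[CH2:8][CH3:4])O1>>C1COC([S:7][CH3:5])O1.[CH2:8]=[CH2:4]`. The step drawn here, read from left to right, is an alpha',beta elimination of a free sulfonium ylide over five centres, the ylide carbon taking the beta hydrogen, giving an alkene and a sulfide. The reactant is the ylide `[CH2-:5][S@@+:7]([CH2:8][CH3:4])C1OCCO1`, which carries a five-membered ring of two oxygen atoms and three carbon atoms. The product side holds two molecules, the sulfide `[CH3:5][S:7]C1OCCO1` and the alkene `[CH2:8]=[CH2:4]`. H4-C5 is the one new bond, and it turns the methylene carbon C5 into a methyl carbon. H4-C4 breaks, and C8-S7 breaks. C4-C8 rises to a double bond, and C4 and C8 are the two carbons of the alkene. H4 is one of the three hydrogens on the methyl end C4 of the ethyl group, whose methylene carbon C8 is bonded to S7 in the reactant. As drawn, C5 bears a formal negative charge and S7 a formal positive charge; the product side has neither, and S7 is there a neutral sulfide sulfur. S7 is also drawn as a stereocentre in the reactant, a mark that is absent from the sulfide. In this class one molecule becomes two; each reaction energy is the difference between the separate, relaxed molecules of the two sides: what the product side has, less what the reactant side has; everything here is at B3LYP-D3(BJ)/def2-SVP in the gas phase, the geometries and harmonic frequencies too. This step's reaction energy: -27.6 kcal/mol in electronic energy, -29.1 kcal/mol with zero-point energy; the correction is -1.5 kcal/mol. The correction is a change in zero-point energy, the energy that every vibration keeps even at absolute zero: one molecule ends as two, so some vibrations have turned into free motion, and the product side holds less zero-point energy. Class aside, over 8,144 computed steps in which one molecule becomes two, none larger than 24 non-hydrogen atoms, the corrections centre on a median of -3.8 kcal/mol, with four in five between -5.0 kcal/mol and -2.4 kcal/mol; a step of an unknown class can go by this: take 3.8 kcal/mol off its electronic reaction energy, give or take 1.4 kcal/mol. In this one class 50 steps are counted: median correction -1.2 kcal/mol, four fifths of them between -1.7 kcal/mol and -1.0 kcal/mol; this step lies inside that range. On a further step of the class the estimate of the reaction energy with zero-point energy is its electronic reaction energy less 1.2 kcal/mol, give or take 0.5 kcal/mol, as far as that range reaches from the median; the two margins come from how far the corrections scatter; the error of the level itself is in neither. For this step the coarser estimate is -31.4 kcal/mol, the computed value -29.1 kcal/mol: 2.3 kcal/mol away, outside the coarser rule's margin of 1.4 kcal/mol. The class's rule yields -27.6 kcal/mol less 1.2 kcal/mol, that is -28.8 kcal/mol, and leaves 0.3 kcal/mol to the computed -29.1 kcal/mol: inside the class's margin of 0.5 kcal/mol; of the two the class's rule lands nearer.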